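Every bond stays in place across this step, and both ends of the path share one drawing: `C1(C)NC(=C(C(c2ccc[nH]2)[C:5]=1[C:4](=[O:1])[NH:3][c:6]1cc(on1)C)C(Nc1noc(C)c1)=O)C`. We read a dihydropyridine ring whose nitrogen carries a hydrogen, with a methyl group on each carbon beside that nitrogen. A pyrrole ring hangs from the ring carbon opposite the nitrogen. Each of the two remaining ring carbons carries an amide arm, and each arm ends in an isoxazole ring with its own methyl group. Our attention goes to the arm with labels. Its ring carbon C5 holds the carbonyl carbon C4, C4 holds O1 and N3, and N3 holds H3 and the isoxazole carbon C6. Within that isoxazole ring, C6 has a nitrogen as neighbour, and that nitrogen is bonded to the ring oxygen.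

The motion is a rotation around the carbon-nitrogen bond in an N-aryl amide. The axis is C4-N3, with O1 and C5 on one end and H3 and C6 on the other. The origin of structures and energies is a neural network potential, OrbMol v2.

The drawing leaves several things open. Which atom keeps company with O1 on each side of the step? Does the axis bond stretch on the way, and does N3 stay flat or fold? Do the neighbouring bonds join the motion? What does the climb cost, and do the two ends lie level?

We take the atoms first. The side of O1 is held by C6 before the turn and by H3 after the turn. The dihedral angle O1-C4-N3-H3 reads 69° at the saddle point, against about 175° before the turn and about 10° after the turn. The dihedral angle O1-C4-N3-C6 moves from about -5° before the turn to -56° in the transition state and to about -150° after the turn. At the saddle point C6 and H3 straddle the carbonyl plane and lean toward O1.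

Now we read the axis. C4-N3 is 1.37 Å before the turn, 1.46 Å at the saddle point and 1.38 Å after the turn. The question of the fold comes next. The angle sum at N3 reads about 335° at the transition state, against 360° before the turn and 356° after the turn. Only one of the two ways over the top was computed. We move to the other bonds on the carbonyl carbon. C4-C5 moves from 1.49 Å through 1.46 Å at the saddle point to 1.49 Å. At the saddle point C4-O1 comes to 1.21 Å; it is 1.22 Å before the turn and 1.22 Å after the turn. Then we check the neighbours of the axis. C5-C4 turns as well on the way. A turn about N3-C6 comes with the motion.

We come to the energies last. Barriers start from the starting form, as gas-phase electronic energy. The path passes through a saddle point 11.2 kcal/mol above the start. The path started from a single initial conformer. The second minimum sits 3.2 kcal/mol above the first. That leaves 8.0 kcal/mol for the reverse step. OrbMol v2 aims to copy ωB97M-V in def2-TZVPD.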